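Look at the reactant, `O=[N+]([O-])[C@H:4]([CH2:7][CH:9]=[CH2:3])[CH:6]=[CH2:1]`, and start at C4. That carbon carries a nitro group, one hydrogen and two carbon arms. One arm is a vinyl group, C6 double-bonded to C1. The other is an allyl group: the methylene carbon C7, then C9, double-bonded to the terminal methylene C3. So the nitro group sits on a saturated carbon, right next to one alkene and one methylene away from the other. What do you see if you walk along the carbons? C1, C6, C4, C7, C9, C3: a chain of six carbons with a double bond at each end and the single bond C7-C4 in the middle.

Now the other side, `O=[N+]([O-])/[CH:4]=[CH:6]/[CH2:1][CH2:3][CH:9]=[CH2:7]`. Where is the nitro group here? It stands on C4 again, but C4 is an alkene carbon in this structure, double-bonded to C6, and the stereocentre of the reactant is gone. C6 is bonded to the methylene C1, C1 to the methylene C3, C3 to C9, and C9 is double-bonded to C7, which has become the terminal methylene of the chain.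

So which bonds have to change? One bond forms and one breaks: C3-C1 forms, joining the two ends of the old chain, and C7-C4 breaks, cutting that chain in the middle. And the double bonds? C9-C7 rises to a double bond and C4-C6 rises to a double bond, while C3-C9 drops to a single bond and C6-C1 drops to a single bond. The nitro group stays on C4 from one side to the other. What does the path pass through? At the transition state the reacting atoms form a ring of six atoms, a chair.

No structure was relaxed in a solvent: each number there rests on single points at the gas-phase geometries and is set against the gas phase; energies are electronic, at B3LYP-D3(BJ)/def2-SVP, the barrier counted from the minimum at the reactant end of the path; 0.5 kcal/mol or less counts as about the same. The calculation finds a barrier of 29.8 kcal/mol in the gas phase for this step. Acetonitrile lowers the barrier by 0.5 kcal/mol in the conductor-like model and lowers it by 0.6 kcal/mol in SMD: the first counts as about the same as in the gas phase. Toluene lowers the barrier by 0.2 kcal/mol in the conductor-like model and lowers it by 0.5 kcal/mol in SMD: both count as about the same as in the gas phase. In the conductor-like model the barrier comes out about the same in acetonitrile and in toluene: 0.3 kcal/mol apart. The charges are IAO charges. The labelled atoms are the chain carbons C1, C3, C4, C6, C7 and C9 as drawn: C3-C1 forms, C7-C4 breaks, C9-C7 and C4-C6 rise to double bonds, and C3-C9 and C6-C1 drop to single bonds. Signs aside, the labelled atoms bear about as much charge at the transition state as at the reactant end of the path. Take 100 steps computed alike whose labelled atoms bear about as much charge, signs aside, at the transition state: acetonitrile in the conductor-like model lowers the barrier in 55 of them, leaves it about the same in 33 and raises it in 12; this step is among the 33 with about the same barrier; in SMD acetonitrile lowers this step's barrier. B3LYP-D3(BJ)/def2-SVP puts this step's gas-phase barrier too low: on the same geometries ωB97M-V/def2-TZVP gives 36.8 kcal/mol.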